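`C[Si:7](C)(c1cccc(Cl)c1)[CH2:1][C:4]#[N:5]`

Let us begin with what sits on the board. Si7 carries two methyl groups and a chloro-substituted aryl ring, and its remaining bond goes to the methylene carbon C1. C1 is joined to the cyano group, with C4 triple-bonded to N5. We write the step out in full: `C[Si:7](C)(c1cccc(Cl)c1)[CH2:1][C:4]#[N:5]>>C[Si:7](C)(c1cccc(Cl)c1)[N:5]=[C:4]=[CH2:1]`. As drawn, from left to right, this step is a 1,3 shift of silicon from carbon to nitrogen in alpha-silyl nitriles. Reading the two ends, we see that Si7-N5 forms and Si7-C1 breaks. C1-C4 gains double-bond character, and C4-N5 drops to a double bond.

What should this cost? The forecaster pictured silicon partly bonded to both C1 and N5 with the cyano unit bending. It reasoned that silicon could expand its coordination and that the nitrogen lone pair would be a good donor to silicon. It argued that the bending and the weakening of the silicon-carbon bond would still cost a good deal. The forecaster thought that the chloro-substituted aryl ring would ease the attack by N5 a little.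

The forecaster then turned to the two ends. It reasoned that the silicon-nitrogen bond would be strong but that the cumulated double bonds would lose some of the stabilization of the triple bond. It assumed that the hydrogens on C1 would offer no conjugation to help the product. The forecaster concluded that the product would lie above the reactant.

Now we put energies on the board. Energies are given in electronic energy at ωB97M-V/def2-TZVP//B3LYP-D3(BJ)/def2-SVP in the gas phase and a barrier is counted from the reactant at its lowest located minimum, unless something else is named. For the saddle point, the calculation finds a barrier of 52.6 kcal/mol at ωB97M-V/def2-TZVP//B3LYP-D3(BJ)/def2-SVP in the gas phase, in electronic energy, above the reactant at its lowest located minimum. The blind forecast of 36.0 kcal/mol for the barrier in electronic energy above the reactant at its lowest located minimum at ωB97M-V/def2-TZVP//B3LYP-D3(BJ)/def2-SVP in the gas phase was 16.6 kcal/mol too low.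

Where does the count begin? The path has a reactant end of its own, and from there the climb is a barrier of 52.6 kcal/mol at ωB97M-V/def2-TZVP//B3LYP-D3(BJ)/def2-SVP in the gas phase, in electronic energy, above the minimum at the reactant end of the path.

We keep the geometries and change the method. On the geometries optimised at B3LYP-D3(BJ)/def2-SVP, the saddle point's and those of the minima on both sides, the barrier in electronic energy above the reactant at its lowest located minimum in the gas phase comes to 54.9 kcal/mol at B3LYP-D3(BJ)/def2-SVP, 51.8 kcal/mol at M06-2X/def2-TZVP, 51.1 kcal/mol at PBE0-D3(BJ)/def2-TZVP, 57.5 kcal/mol at ωB97X-D/6-311+G(d,p) and 52.6 kcal/mol at ωB97M-V/def2-TZVP. We take the shifts one at a time. In electronic energy in the gas phase, the change from B3LYP-D3(BJ)/def2-SVP to M06-2X/def2-TZVP//B3LYP-D3(BJ)/def2-SVP lowers the barrier, counted from the reactant at its lowest located minimum, by 3.1 kcal/mol. Next on the board, in electronic energy in the gas phase, the change from B3LYP-D3(BJ)/def2-SVP to PBE0-D3(BJ)/def2-TZVP//B3LYP-D3(BJ)/def2-SVP lowers the barrier, counted from the reactant at its lowest located minimum, by 3.8 kcal/mol. Third on the board, in electronic energy in the gas phase, the change from B3LYP-D3(BJ)/def2-SVP to ωB97X-D/6-311+G(d,p)//B3LYP-D3(BJ)/def2-SVP raises the barrier, counted from the reactant at its lowest located minimum, by 2.6 kcal/mol.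

Now we follow the step to its end. The path has a reaction energy of 9.3 kcal/mol at ωB97M-V/def2-TZVP//B3LYP-D3(BJ)/def2-SVP in the gas phase, in electronic energy, between the minima at the two ends of the path. The optimisation method gives a reaction energy of 7.8 kcal/mol at B3LYP-D3(BJ)/def2-SVP in the gas phase, in electronic energy, between the minima at the two ends of the path. The isolated species give a reaction energy of 9.3 kcal/mol at ωB97M-V/def2-TZVP//B3LYP-D3(BJ)/def2-SVP in the gas phase, in electronic energy, between the reactant and the product, each at its lowest located minimum. The blind forecast of 5.0 kcal/mol for the reaction energy in electronic energy between the reactant and the product, each at its lowest located minimum at ωB97M-V/def2-TZVP//B3LYP-D3(BJ)/def2-SVP in the gas phase was 4.3 kcal/mol too low.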